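The structure to consider is `CC(C)C[C@@H]1NC(=O)[C@H:5](CC(C)C)[N:6]([C:2]([CH:1]2C[CH2:4]2)=[O:7])[CH2:3]1`. Begin at the free end of the isobutyl group on the left of the drawing and follow its chain inward to the ring carbon that carries it. That carbon belongs to a piperazinone ring. Going one way round from it, the ring passes through the lactam nitrogen, which bears a hydrogen, then the lactam carbonyl, then C5, which carries the second isobutyl group and a hydrogen, and then N6. Going the other way, the methylene C3 links back to N6. N6 has three carbon neighbours: C5, C3 and, outward from the ring, the carbonyl carbon C2, which carries O7 and, through C1, a cyclopropane ring that includes C4. Start and end are drawn alike, and the moving part is that outward bond, C2-N6. The step is a turn around the bond from carbon to nitrogen of a tertiary amide. In the form it leaves C3 stands on the side of O7, and in the form it reaches C5 does. OrbMol v2 (a neural network potential) gave both energies and geometries.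

The forecaster began with the two sides of N6, one holding the plain methylene C3 and the other the branched C5 with its isobutyl group and lactam carbonyl. It judged that the start placed the cyclopropyl group against the crowded C5, which ought to push the isobutyl group roughly axial and leave the C5 hydrogen facing the cyclopropyl group. In the end form it saw the small O7 beside C5 and the cyclopropyl group facing the undemanding C3, which promised some relief and a weak contact between O7 and the acidified C5 hydrogen. It weighed that gain against the nearby lactam carbonyl, whose dipole pushed back, and settled on an end form only slightly below the start. For the barrier it took a simple dialkyl amide in the gas phase as the yardstick and placed this case somewhat beneath it. Its reasons were that the lactam carbonyl at C5 withdrew electrons from nitrogen, that the cyclopropyl group donated into C2 in competition with nitrogen, and that twisting released part of the starting strain. At the transition state it pictured the lone pair on N6 decoupled and the nitrogen pyramidalizing, with the axis stretching to a near single bond.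

What does the calculation give for the energies? The scale is gas-phase electronic energy, from the starting minimum. The path climbs over a 16.1 kcal/mol barrier. The path began from one initial conformer. Counted from the start, the final form is 1.9 kcal/mol higher, and the final form faces a return barrier of 14.2 kcal/mol. On the barrier the forecaster said 15.0 kcal/mol, which is 1.1 kcal/mol too low. The guess of -0.5 kcal/mol for the end minus the start proved 2.4 kcal/mol too low. The potential imitates ωB97M-V in def2-TZVPD.

What does the geometry do along the path? At the transition state C2-N6 measures 1.44 Å; it is 1.37 Å in the form it leaves and 1.37 Å in the form it reaches. The forecast of 1.44 Å for the axis at the transition state met the computed value. The sum of the three bond angles at N6 goes from 357° in the form it leaves to about 340° in the transition structure and to 358° in the form it reaches. C2-O7 passes from 1.22 Å in the form it leaves to 1.21 Å in the transition state and to 1.22 Å in the form it reaches. The torsion angle O7-C2-N6-C3 reads 71° in the transition state, against about 0° in the form it leaves and about -165° in the form it reaches. At the saddle point the dihedral angle O7-C2-N6-C5 comes to -60°; it is about 160° in the form it leaves and about 0° in the form it reaches. At the transition state C3 and C5 straddle the carbonyl plane and lean toward O7. Just one of the two paths over the top was followed. The group joined through C2-C1 turns as well, and the dihedral angle N6-C2-C1-C4 passes from about 120° in the form it leaves to -38° at the transition state and to about 170° in the form it reaches.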